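`C[C:7](O[CH:8](N)[CH:2]=O)=[O:5]`

An amino group, one hydrogen and the aldehyde carbon C2 sit on C8, and the ester oxygen joins C8 to C7, the carbonyl carbon of an acetate group, which carries a methyl group and the carbonyl oxygen O5: `C[C:7](O[CH:8](N)[CH:2]=O)=[O:5]>>C[C:7]1([O:5][CH:2]=O)O[CH:8]1N`. In this step a carbon-carbon bond forms, a carbon-oxygen bond forms, a carbon-carbon bond breaks and a carbon-oxygen double bond becomes a single bond; the steps of its class, steps that start from one molecule, taken from two public data sets and computed anew, all share this pattern of bonds between the same elements. For the class it counts which bonds change and which of them share an atom, nothing else in the molecule; no member has more than 10 non-hydrogen atoms. C8-C2 breaks, which parts the aldehyde carbon from C8. C2-O5 forms, joining that carbon to the carbonyl oxygen of the acetate group, and C7-O5 drops to a single bond. C8-C7 forms as well. At the saddle point the reacting atoms C7, O5, C2 and C8 form a ring of four atoms. New in the product `C[C:7]1([O:5][CH:2]=O)O[CH:8]1N` is a three-membered ring of C7, C8 and the oxygen that was the ester oxygen. C7 now bears the methyl group, that ring oxygen, C8 and O5, and through O5 a formate group, in which C2 holds one hydrogen and a doubly bonded oxygen. C8 now bears the amino group, one hydrogen, the ring oxygen and C7. The two barriers told here count from the minimum at the reactant end of the path; in this class one molecule passes through the saddle point; all at B3LYP-D3(BJ)/def2-SVP in the gas phase, the geometries and harmonic frequencies too. The zero-point energy is the vibrational energy left at absolute zero; the saddle point's share less the starting point's is added to the electronic barrier. -2.2 kcal/mol: that is the correction of this step, whose barrier is 79.7 kcal/mol in electronic energy and 77.5 kcal/mol with zero-point energy. Over 118 counted steps of the class: a median correction of -2.3 kcal/mol, -3.8 kcal/mol to -1.5 kcal/mol for four in five; this step's correction lies inside that range. On a further step of the class take 2.3 kcal/mol off the electronic barrier and keep a margin of 1.5 kcal/mol: that held in at least four of five counted steps. Here: 77.4 kcal/mol with the median correction, 77.5 kcal/mol by the calculation: 0.1 kcal/mol apart, inside the margin.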